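The question: how does the step `CN(C)[C@H]1C[C@@H:3]2[CH:2]=[CH:4][C@H:8]1[C:6](=O)[O:9]2>>O=[C:6]=[O:9].CN(C)[C@H]1C[CH:3]=[CH:2][CH:4]=[CH:8]1` run, bond by bond, and how high is its barrier?

As drawn, C3 carries the ring oxygen O9 and stands next to the alkene carbon C2 and a methylene group. C8 carries the carbonyl carbon C6 and stands next to the alkene carbon C4 and the ring carbon that bears the dimethylamino group. C6 and O9 are joined in the lactone bridge. The two bonds that break are C3-O9 and C8-C6, and C6 and O9 leave in carbon dioxide.

As drawn, from left to right, this step is a retro-Diels-Alder loss of carbon dioxide from the bicyclic adduct of a 2-pyrone and an alkene.

From the structures one would expect six electrons to move in a cyclic array, so a single transition state should link the two ends with no intermediate. The forecaster reasoned that C3-O9 should run ahead of C8-C6. It argued that stretching C3-O9 would let the oxygen and the carbon dioxide fragment take negative charge, while C3 would lean on the alkene for allylic stabilization. C8-C6 was thought to gain no such polar help. Both bonds should be clearly stretched at the saddle, and the forecaster concluded that the path would run in one stage. The transition state was expected to lie roughly midway, since both bonds would have to stretch before cyclic delocalization could pay off. The forecaster judged that the allylic and polar help would lower the barrier only modestly.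

Now the path. In what follows, unless the sentence names something else, read every energy as electronic energy at B3LYP-D3(BJ)/def2-SVP in the gas phase and every barrier as measured from the minimum at the reactant end of the path. Likewise, charges are IAO charges and bond orders are Wiberg bond orders in the IAO basis.

Watch C3-O9 and C8-C6 along the computed path: at 4% of the stretch of the path in which the bonds change, the electronic energy at B3LYP-D3(BJ)/def2-SVP in the gas phase is 8.2 kcal/mol above the minimum at the reactant end of the path, with C8-C6 at 1.53 Å (bond order 0.92), C3-O9 at 1.65 Å (0.80).

Where does the transition state lie? The transition state comes at 52% of the stretch of the path in which the bonds change. The blind forecast that the transition state would be central holds: early or late is judged here by the bond orders: on average the two breaking bonds have come 54% of their way at the transition state (early under 40%, late over 60%), which makes it central; the place on the way, in per cent of the stretch, is a second measure.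

How high is the saddle? The calculation gives a barrier that comes to 38.6 kcal/mol above the minimum at the reactant end of the path, in electronic energy at ωB97M-V/def2-TZVP//B3LYP-D3(BJ)/def2-SVP in the gas phase. The path itself has a barrier that comes to 31.4 kcal/mol above the minimum at the reactant end of the path, in electronic energy at B3LYP-D3(BJ)/def2-SVP in the gas phase. The blind forecast of 32.0 kcal/mol for the barrier in electronic energy above the minimum at the reactant end of the path at B3LYP-D3(BJ)/def2-SVP in the gas phase was 0.6 kcal/mol too high, which counts as a hit.

Do C3-O9 and C8-C6 change together or one after the other? C3-O9 is further along than C8-C6 at the transition state. C3-O9 is half changed at 38% of the stretch of the path in which the bonds change, and C8-C6 is half changed at 60% of that stretch. As for the sequence, the blind forecast that C3-O9 would change before C8-C6 along the path holds: along the path C3-O9 changes before C8-C6. Over its whole length, the forecast that the path would run in one stage holds: the path runs in one stage.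

Past the saddle, look again at C8-C6 and C3-O9: at 76% of the stretch of the path in which the bonds change, the electronic energy at B3LYP-D3(BJ)/def2-SVP in the gas phase is 23.1 kcal/mol above the minimum at the reactant end of the path, with C8-C6 at 2.08 Å (bond order 0.25), C3-O9 at 2.38 Å (0.07).

The path goes on beyond the point at 76% of that stretch: the energy there is still 31.9 kcal/mol above the minimum at the product end of the path. The step has a -8.8 kcal/mol reaction energy between the minima at the two ends of the path, in electronic energy at B3LYP-D3(BJ)/def2-SVP in the gas phase.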